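The bonds to be made, and any to be broken, are read off the labelled reaction: `c1ccc([C:4]#[N+:9][CH2-:8])cc1.C[C:6]#[C:5]c1ccoc1>>C[C:6]1=[C:5](c2ccoc2)[CH2:8][N:9]=[C:4]1c1ccccc1`. As drawn, from left to right, this step is a 1,3-dipolar cycloaddition of a nitrile ylide to an alkyne.

The new bonds are C4-C6 and C8-C5, and the drawing marks none for breaking. The nitrile ylide `[CH2-:8][N+:9]#[C:4]c1ccccc1` is a chain of three atoms, C4, N9 and C8. C4 carries a phenyl group and is joined to N9 by a triple bond; N9 bears a formal positive charge and is singly bonded to C8, a methylene carbon with a formal negative charge. The alkyne `C[C:6]#[C:5]c1ccoc1` has a triple bond between C6 and C5. C6 carries a methyl group, and C5 carries a furan ring, attached through the ring carbon once removed from the ring oxygen. C4-C6 joins the phenyl-bearing carbon of the ylide to the methyl-bearing carbon of the alkyne, and C8-C5 joins the methylene carbon to the furan-bearing carbon. Neither alkyne carbon bears a hydrogen, so each new bond reaches a carbon that already holds a carbon substituent. The product `C[C:6]1=[C:5](c2ccoc2)[CH2:8][N:9]=[C:4]1c1ccccc1` is a five-membered ring of C4, C6, C5, C8 and N9 with no formal charges. In this ring C6-C5 is a double bond, N9 is doubly bonded to C4, and C8 remains a methylene carbon between N9 and C5.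

Barriers are heights above the separated molecules; every barrier here is an electronic energy at B3LYP-D3(BJ)/def2-SVP; no structure was relaxed in a solvent model: each such model acts on the gas-phase geometries as they are. For this step the calculation gives a barrier of 8.2 kcal/mol in the gas phase and of 9.1 kcal/mol in a conductor-like polarizable continuum model of toluene: the change of medium shifts the barrier by +0.9 kcal/mol. Across the 305 steps counted in this class, the barrier shifts by a median of +1.0 kcal/mol, in eight of ten steps by +0.6 kcal/mol to +1.4 kcal/mol; this step belongs to those counted and lies within that span. If a further step of this class is in question, the class's rule gives that step's barrier in the conductor-like model of toluene as the one in the gas phase plus 1.0 kcal/mol; the margin on that is 0.4 kcal/mol (so far does the span reach from its median); that margin is on the change of medium alone. Taking this step as the case, 8.2 kcal/mol plus 1.0 kcal/mol is 9.2 kcal/mol; computed in the conductor-like model of toluene, the barrier is 9.1 kcal/mol, so that 0.1 kcal/mol lies between the two, inside the margin; the barrier in the gas phase, left as it is, lies 0.9 kcal/mol from the value computed in the conductor-like model of toluene.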